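The forecaster had before it two drawn molecules, the ring they close to, the list of bonds that change, and the method by which the answer was to be obtained. It had no geometry, no energy and no bond order. The reaction is `Br[C:2]#[N+:3][O-:6].CC[C:9](C(=O)OC)=[CH2:1]>>CC[C@@:9]1(C(=O)OC)[O:6][N:3]=[C:2](Br)[CH2:1]1`, and partner A is `[O-:6][N+:3]#[C:2]Br`, which bears C2, N3 and O6, and partner B is `[CH2:1]=[C:9](CC)C(=O)OC`, which bears C1 and C9. As drawn, partner A is a linear chain of bromine, carbon, nitrogen and oxygen with a formal positive charge on N3 and a formal negative charge on O6. Partner B is an alkene in which C1 is an unsubstituted methylene end, while C9 bears the ethyl group and the methyl ester group. Two bonds form: C2-C1 closes between the two carbon ends, and O6-C9 closes at the carbon that ends up with four non-hydrogen neighbours. The product contains a five-membered ring with a carbon-nitrogen double bond that still carries the bromine.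

From these structures the forecaster reasoned toward four quantities. The forecaster thought that C1 offers the open end of the alkene and the largest frontier-orbital coefficient, so that the carbon-carbon contact should be the tighter of the two at the saddle point. It reasoned that the approach of oxygen to C9 would be impeded by the ethyl and ester groups and by a weaker orbital match, so the oxygen-carbon distance was expected to be the longer one. For the barrier the forecaster argued that bromine would stabilise the dipole inductively and add to the climb, while the ester was expected to reduce it. The forecaster assumed in addition that the quaternary centre would add some cost to the oxygen-carbon approach. The forecaster judged that the release of energy would be strong and that both new bonds would still be long, so the saddle point should lie toward the reactant side of the path.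

The geometry is the natural place to begin. At the optimised saddle point the reacting atoms make up a ring of five, and the carbon-carbon contact appears as C2-C1 at 2.24 Å at the transition state. The forecast of 2.15 Å for C2-C1 came out 0.09 Å too short, which counts as a hit. The other closing contact is found as O6-C9 at 2.50 Å. On this second distance, the forecast of 2.45 Å for O6-C9 came out 0.05 Å too short, which counts as a hit. For scale, the finished ring has C2-C1 at 1.50 Å at the product end of the path and O6-C9 at 1.47 Å.

The energies need a convention: unless something else is named, an energy here is an electronic energy at ωB97M-V/def2-TZVP on geometries from B3LYP-D3(BJ)/def2-SVP in the gas phase, and a barrier is counted from the separated molecules. The geometry method itself yields a barrier in electronic energy above the separated molecules at B3LYP-D3(BJ)/def2-SVP in the gas phase that comes to 2.3 kcal/mol. The refined single-point treatment arrives at a barrier in electronic energy above the separated molecules at ωB97M-V/def2-TZVP//B3LYP-D3(BJ)/def2-SVP in the gas phase that comes to 7.4 kcal/mol. The blind forecast of 12.0 kcal/mol for the barrier in electronic energy above the separated molecules at ωB97M-V/def2-TZVP//B3LYP-D3(BJ)/def2-SVP in the gas phase came out 4.6 kcal/mol too high. The ring closure as a whole carries a -57.3 kcal/mol reaction energy in electronic energy between the separate, relaxed molecules of the two sides at ωB97M-V/def2-TZVP//B3LYP-D3(BJ)/def2-SVP in the gas phase.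

What remains is the position of the saddle point along the path, which is a matter of bond orders; the charges are IAO charges and the bond orders are of Wiberg's kind, in the IAO basis, at B3LYP-D3(BJ)/def2-SVP. In the calculation C2-C1 has made 26% of its change in bond order at the transition state, and O6-C9 has made 16% of its change in bond order. On average the two forming bonds stand at 21% of their change in bond order. As to where that places the saddle point, the blind forecast that the transition state would be early holds: this is an early transition state.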